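`Br[C:6]#[N+:3][O-:5].COC[C:9](C)=[S:4]>>COC[C@:9]1(C)[O:5][N:3]=[C:6](Br)[S:4]1`

`C=C[C:6]#[N+:3][O-:5].COC[C:9](C)=[S:4]>>C=C[C:6]1=[N:3][O:5][C@:9](C)(COC)[S:4]1`

One class holds both reactions shown: taken from left to right as drawn, either one is a 1,3-dipolar cycloaddition of a nitrile oxide to a thiocarbonyl group.

The bromo member and the vinyl member have the same thiocarbonyl compound on the left-hand side, with S4 double-bonded to C9 and with a methyl and a methoxymethyl group on C9. The second reactant in each member is a nitrile oxide: C6 is triple-bonded to N3, and O5 is singly bonded to N3, with a positive formal charge on N3 and a negative one on O5. The right-hand side of each reaction is a single molecule without formal charges, and it holds a five-membered ring of C9, O5, N3, C6 and S4. Two bonds of that ring are absent from the left-hand side: C6-S4 and O5-C9 are new. No pair of bonded atoms is separated: the triple bond C6-N3 stands as a double bond on the right-hand side, and S4-C9 drops to a single bond. The two members differ in the group on C6, which is bromine in the bromo member and a vinyl group, joined through its inner carbon, in the vinyl member. On the left-hand side this group sits on the nitrile oxide carbon C6, and on the right-hand side on the same atom in the ring, between N3 and S4: on each side the group is bonded directly to an atom whose bonds change.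

The level B3LYP-D3(BJ)/def2-SVP and the gas phase are common to the four reaction energies; both reaction energies are defined alike: the difference between the separate, relaxed molecules of the two sides, with the left-hand side subtracted; which member has the lower, that is the more negative, reaction energy is said only for differences above 1.0 kcal/mol; reactants and products keep the structures optimised at B3LYP-D3(BJ)/def2-SVP, where their harmonic frequencies are computed as well; in the zero-point-corrected energy each molecule's electronic energy is raised by the zero-point energy of its harmonic vibrations.

For the reaction energy in electronic energy the calculation returns -47.5 kcal/mol for the bromo member and -42.1 kcal/mol for the vinyl member: the bromo member is lower in reaction energy by 5.4 kcal/mol.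

The bromo member has a reaction energy of -44.7 kcal/mol in the zero-point-corrected energy, the vinyl member one of -39.0 kcal/mol; the bromo member's reaction energy is the lower of the two, by 5.7 kcal/mol.

The difference, the vinyl member's reaction energy less the bromo member's, is itself a reaction energy: that of a formal exchange, the vinyl member's reaction run forwards and the bromo member's run backwards.

Between electronic energy and the zero-point-corrected energy the shifts in reaction energy are +2.8 kcal/mol for the bromo member, +3.1 kcal/mol for the vinyl member; that takes the difference from +5.4 kcal/mol to +5.7 kcal/mol: a change of 0.3 kcal/mol.

Within the class (83 counted pairs from 59 reactions), signs aside, the median is 3.6 kcal/mol for a reaction energy's shift and 0.8 kcal/mol for a difference's change, and 1.2 kcal/mol bounds the change in eight pairs out of ten; for the 55 pairs that can be ranked in electronic energy, the ranking in the zero-point-corrected energy is the same in 52, reversed in none and too close to call in 3; this pair is part of that count.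

Given a further pair from this class, the difference in the zero-point-corrected energy can be put equal to the one in electronic energy, a rule that is off by 1.2 kcal/mol or less eight times out of ten; the ranking is kept in 52 of 55 ranked pairs; the 0.8 kcal/mol of a difference compares with 3.6 kcal/mol for a reaction energy on its own: at least double; the accuracy of the harmonic treatment is not what these counts test.

This pair: a change of 0.3 kcal/mol in the difference, within the 1.2 kcal/mol that covers eight pairs in ten; the ranking is the same both times: the bromo member lies lower in electronic energy and in the zero-point-corrected energy.

How often such an estimate holds was counted on some computed cases of the class; for further cases it may hold less often.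

On the same geometries the more reliable ωB97M-V/def2-TZVP gives electronic reaction energies of -55.0 kcal/mol for the bromo member and -49.6 kcal/mol for the vinyl member.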